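`O=[S@@:4]1[CH2:6][CH:3]=[CH:8][C@H:7](C(F)F)[O:1]1`

Two bonds have to break, C6-S4 and C7-O1, in `O=[S@@:4]1[CH2:6][CH:3]=[CH:8][C@H:7](C(F)F)[O:1]1>>O=[S:4]=[O:1].FC(F)/[CH:7]=[CH:8]/[CH:3]=[CH2:6]`. The step drawn here, read from left to right, is a retro-hetero-Diels-Alder loss of sulfur dioxide from a sultine to a diene. The reactant is a six-membered ring that runs S4, C6, C3, C8, C7, O1 and back to S4. S4 is a stereocentre: it carries a double-bonded oxygen outside the ring, and single bonds tie it to the methylene carbon C6 and to the ring oxygen O1. O1 links the sulfur to C7, a second stereocentre, which carries one hydrogen and the difluoromethyl group. The ring's one carbon-carbon double bond lies between C3 and C8, and each of these two atoms bears one hydrogen. As the ring opens, C3-C8 drops to a single bond, while C6-C3, C8-C7 and O1-S4 each rise to a double bond. Two molecules come away: sulfur dioxide, with S4 now bearing two double bonds to oxygen, and an open-chain diene. C6 is now its methylene end, and C7, at the other end, bears the difluoromethyl group on a trans double bond. Electronic energies in the gas phase, barriers from the reactant at its lowest located minimum; both levels on geometries from B3LYP-D3(BJ)/def2-SVP. From B3LYP/def2-SVP to B3LYP-D3(BJ)/def2-SVP this step's barrier goes from 22.5 kcal/mol to 22.8 kcal/mol: by +0.3 kcal/mol. Of its class 324 steps are computed alike: for them that move has a median of -0.6 kcal/mol, and eight of ten lie between -2.0 kcal/mol and +0.4 kcal/mol: this step lies inside that span. The class moves by -0.6 kcal/mol in the median, by less than its allowance; on a single step the median may help or not; for a next step computed alike expect the barrier at B3LYP-D3(BJ)/def2-SVP within 1.4 kcal/mol of its barrier at B3LYP/def2-SVP plus the class's median: in the class itself that held for eight of ten or more of the steps. If nothing is added, this step's barrier at B3LYP/def2-SVP is 0.3 kcal/mol off the one at B3LYP-D3(BJ)/def2-SVP; with the median added the sum reads 21.9 kcal/mol and misses by 0.9 kcal/mol: within the allowance; for this one step adding the median widens the miss. This step belongs to the 324 steps counted.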